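For the step `C(=O)(CCc1cccc(c1)OC)N(c1c(Cl)cc(NC(Nc2ncc(nc2)C#N)=O)c(OC)[c:4]1)C[CH:8]=[CH2:1]>>C1[CH:8][CH2:1][c:4]2c(N1C(=O)CCc1cccc(OC)c1)c(cc(NC(Nc1ncc(nc1)C#N)=O)c2OC)Cl`, how far apart are C1 and C4 in the transition state, and how high is the barrier?

The reaction is a six-membered ring closure by an aryl radical on an allyl group. In the reactant, C4 is the aryl carbon that carries the unpaired electron. Its two ring neighbours bear the amide nitrogen and the methoxy group. The same nitrogen carries the allyl group, in which C8 and the terminal methylene carbon C1 are joined by a double bond. The chlorine atom and the urea group stand elsewhere on the aryl ring, on carbons that are not reacting atoms. One bond forms, C1-C4, and no drawn bond breaks. C1-C8 drops to a single bond, and in the product the unpaired electron sits on C8.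

Two questions about the geometry remain open. How long is the forming bond at the transition state? And how much has the double bond stretched there? The optimised structures show a C1-C4 distance of 2.29 Å at the saddle point and C1-C4 measuring 1.51 Å in the path's last minimum. For the bond between C8 and C1, the computation yields C1-C8 of length 1.32 Å at the start of the path, C1-C8 measuring 1.35 Å at the transition state and C1-C8 measuring 1.49 Å at the end of the path.

How high, then, is the step? On the energies, gas-phase electronic energy is meant, counted from the path's first minimum. The origin of both energies and geometries is a neural network potential, OrbMol v2. The closure of the ring has a barrier of 5.8 kcal/mol. And where does the step finish? It has a -34.6 kcal/mol reaction energy from one end of the path to the other. The path began from a single starting conformer. The potential mimics ωB97M-V in def2-TZVPD.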